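Here is the molecule for today's notes: `[CH2:10]1[CH2:1][C@@H:4]([C@H:9]([CH3:5])[CH2:2][C@@H:8]1[NH2:6])[NH:3]c1c2c(ccc(C)c2)nc(n1)/C=C/c1ccccn1`

Start at the methyl on the benzene side of the quinazoline and cross into the fused pyrimidine ring. One of its carbons carries an alkene arm ending in a pyridine ring, and another carries N3, which holds H3 and bonds onward to C4. That is where the moving part begins, the carbocycle C4-C1-C10-C8-C2-C9, with the amino nitrogen N6 on C8 and the methyl C5 on C9. The quinazoline and pyridine are passengers here, and the motion lives in the carbocycle. No bond forms or breaks: this is a cyclohexane ring passing out of its chair. N3 on C4 is axial, N6 on C8 is equatorial and C5 on C9 is equatorial in the starting chair. Geometries and energies rest on OrbMol v2 (a neural network potential).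

The forecaster began from the chair and took the axial arylamino group on C4 as its main strain, pressed against the axial hydrogens on C10 and C2, with the methyl C5 and the amino group N6 comfortable. That already strained start led the forecaster to shrink both numbers a little from those of the parent ring. As the ring flattened around C4, the forecaster reasoned, the axial nitrogen tilted outward and lost its contacts, while eclipsing along several ring bonds and the torsional push between N3 and C5 resisted, leaving the barrier only slightly below the parent value. The twist-boat seemed to gain more, with the large group pseudo-equatorial and outward and the methyl reasonably clear. The forecaster also noted that N3 and N6, cis across the ring, could sit on the same side at little penalty, yet saw no strong hydrogen bond forming, only weak help. The commitment was a product somewhat less strained than the parent's.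

Now the calculation. The two minima are a chair and a twist-boat. Barriers count from the starting form, as gas-phase electronic energy. The path climbs to a saddle point 12.0 kcal/mol above the start. The barrier rests on one initial conformer. The guess for the barrier, 10.0 kcal/mol, turned out 2.0 kcal/mol too low. The second minimum sits 3.2 kcal/mol above the first, and the calculation returns a return barrier of 8.8 kcal/mol. On the end minus the start the forecaster named 4.5 kcal/mol, which is 1.3 kcal/mol too high.

Next, watch the atoms across the ring, H3 on N3 and N6 on C8. The total pucker of the ring goes from 0.56 Å in the chair to 0.59 Å at the saddle and to 0.72 Å in the twist-boat. The distance H3···N6 comes to 2.7 Å at the saddle, against 4.3 Å in the chair and 2.1 Å in the twist-boat. C8-N6 turns as well on the way. Other ways out of this chair, and the other chair, were not computed. A chair with an axial group need not be the lower of the ring's two chairs. The potential was trained to match ωB97M-V with def2-TZVPD.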